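`O=Cc1cccc([C:3]2=[CH:8][C:10](=[O:2])[C:4](=[O:7])[O:5]2)c1`

Two bonds have to break here, O5-C4 and C4-C10, and none forms. Pull those two apart and C4 leaves with O7 as carbon monoxide, while C4-O7 rises to a triple bond. In the fragment that remains, O5-C3 rises to a double bond, C10-C8 rises to a double bond, and C8-C3 drops to a single bond. With the formyl member as the example, the whole change is `O=Cc1cccc([C:3]2=[CH:8][C:10](=[O:2])[C:4](=[O:7])[O:5]2)c1>>O=Cc1cccc([C:3]([CH:8]=[C:10]=[O:2])=[O:5])c1.[C-:4]#[O+:7]`.

All seven members carry the same five-membered ring, with two neighbouring carbonyl groups and one ring oxygen. All seven also have a benzene ring on C3. What varies is one group on that benzene ring, at the position meta to C3, and it touches none of the atoms of the five-membered ring. Three members have a group with no ring in it: the formyl member `O=Cc1cccc(C2=CC(=O)C(=O)O2)c1`, the bromo member `O=C1C=C(c2cccc(Br)c2)OC1=O` and the ethyl member `CCc1cccc(C2=CC(=O)C(=O)O2)c1`. The other four put a second ring at that position, joined through one carbon-carbon bond: the pentafluorophenyl member `O=C1C=C(c2cccc(-c3c(F)c(F)c(F)c(F)c3F)c2)OC1=O`, the 2-chlorophenyl member `O=C1C=C(c2cccc(-c3ccccc3Cl)c2)OC1=O`, the 3-cyanophenyl member `N#Cc1cccc(-c2cccc(C3=CC(=O)C(=O)O3)c2)c1` and the 3-pyridyl member `O=C1C=C(c2cccc(-c3cccnc3)c2)OC1=O`. Among these four, the 3-pyridyl ring has a nitrogen in the ring, the 2-chlorophenyl ring has its chlorine next to the joining carbon, and the 3-cyanophenyl ring has its cyano group meta to that carbon.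

How high is the climb to lose carbon monoxide, and how much does it vary with the group at that position? Does the energy of the whole reaction vary along with it? And at the top of the climb, how far have the two breaking bonds gone, and how evenly?

Start with the climb. What follows is electronic energy at ωB97M-V/def2-TZVP on geometries from B3LYP-D3(BJ)/def2-SVP in the gas phase wherever nothing else is named, with each barrier counted from the reactant at its lowest located minimum. For the ring opening with loss of carbon monoxide, in rising order of the barrier in electronic energy above the reactant at its lowest located minimum at ωB97M-V/def2-TZVP//B3LYP-D3(BJ)/def2-SVP in the gas phase: the formyl member, 27.5 kcal/mol, and the bromo member, 27.7 kcal/mol, and the 3-cyanophenyl member, 27.8 kcal/mol, and the pentafluorophenyl member, 27.9 kcal/mol, and the 2-chlorophenyl member, 28.0 kcal/mol, and the 3-pyridyl member, 28.0 kcal/mol, and the ethyl member, 28.5 kcal/mol, about the same. Across the seven, that comes to a range of 1.0 kcal/mol between the lowest and the highest value of the barrier in electronic energy above the reactant at its lowest located minimum at ωB97M-V/def2-TZVP//B3LYP-D3(BJ)/def2-SVP in the gas phase in the series.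

Next comes the energy of the whole reaction, the ring against its two separate products. Starting with the ring-free groups, the calculation finds a reaction energy of 13.2 kcal/mol in electronic energy between the separate, relaxed molecules of the two sides at ωB97M-V/def2-TZVP//B3LYP-D3(BJ)/def2-SVP in the gas phase for the formyl member. Beside it stands a reaction energy of 13.7 kcal/mol in electronic energy between the separate, relaxed molecules of the two sides at ωB97M-V/def2-TZVP//B3LYP-D3(BJ)/def2-SVP in the gas phase for the bromo member. The third ring-free group gives a reaction energy of 14.7 kcal/mol in electronic energy between the separate, relaxed molecules of the two sides at ωB97M-V/def2-TZVP//B3LYP-D3(BJ)/def2-SVP in the gas phase for the ethyl member. Among the groups with a second ring, one gives a reaction energy of 13.8 kcal/mol in electronic energy between the separate, relaxed molecules of the two sides at ωB97M-V/def2-TZVP//B3LYP-D3(BJ)/def2-SVP in the gas phase for the pentafluorophenyl member. Then comes a reaction energy of 14.1 kcal/mol in electronic energy between the separate, relaxed molecules of the two sides at ωB97M-V/def2-TZVP//B3LYP-D3(BJ)/def2-SVP in the gas phase for the 2-chlorophenyl member. Another entry is a reaction energy of 13.8 kcal/mol in electronic energy between the separate, relaxed molecules of the two sides at ωB97M-V/def2-TZVP//B3LYP-D3(BJ)/def2-SVP in the gas phase for the 3-cyanophenyl member. The remaining group gives a reaction energy of 14.1 kcal/mol in electronic energy between the separate, relaxed molecules of the two sides at ωB97M-V/def2-TZVP//B3LYP-D3(BJ)/def2-SVP in the gas phase for the 3-pyridyl member.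

Now the top of the climb, where the two breaking bonds can be compared. The bond orders are of Wiberg's kind, in the IAO basis, at B3LYP-D3(BJ)/def2-SVP. Where does the saddle point stand on the path? The transition state is late in all seven members. Take one ring-free group: the optimised structure has 2.07 Å for O5-C4 and 2.06 Å for C4-C10 at the transition state of the formyl member. In bond order, on average the two breaking bonds stand at 67% of their change in bond order, with a synchronicity of 0.87 at the transition state of the formyl member. Which of the two has come further? At the transition state of the formyl member, C4-C10 is less advanced than O5-C4.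

The same reading on another ring-free group gives 2.07 Å for O5-C4 and 2.09 Å for C4-C10 at the transition state of the ethyl member, with a synchronicity of 0.88 at the transition state of the ethyl member. At the transition state of the ethyl member, C4-C10 is less advanced than O5-C4. A group with a second ring, chlorine beside the join, gives 2.06 Å for O5-C4 and 2.08 Å for C4-C10 at the transition state of the 2-chlorophenyl member. Which bond has come further there? At the transition state of the 2-chlorophenyl member, C4-C10 is less advanced than O5-C4.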